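In all four cases the azide is `COC(=O)C[N:8]=[N+:3]=[N-:7]`: its chain runs from the methyl ester through a methylene to N8, then on to N3 and the terminal N7. The members part at the alkyne. In the fluoro member it is `FC[C:2]#[CH:5]`, with a hydrogen on the terminal carbon C5 and a methylene on the inner carbon C2. The same arrangement recurs in `C#CCC(F)(F)F` for the trifluoromethyl member, `C#CCC(F)F` for the difluoromethyl member and `C#CCc1ncco1` for the oxazol-2-yl member. The reaction as drawn for the fluoro member is `COC(=O)C[N:8]=[N+:3]=[N-:7].FC[C:2]#[CH:5]>>COC(=O)C[n:8]1[n:3][n:7][c:2](CF)[cH:5]1`. Two bonds form, N8-C5 and N7-C2, and a ring of five atoms closes, with the methylene on C2 and the hydrogen on C5.

The varied group touches no reacting atom: in every member the methylene stands between it and C2. As drawn, three members carry fluorine and one carries a ring. In the fluoro member the single fluorine sits on the methylene itself. In the difluoromethyl and trifluoromethyl members the fluorine atoms sit on a second carbon beyond the methylene, two on that carbon in one case and three in the other. The oxazol-2-yl member has a five-membered ring holding one nitrogen and one oxygen, joined to the methylene through the ring carbon between those two atoms.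

The forecaster reasoned that the identical azide left the ranking to the group on the methylene. It assumed that each group would act through its inductive pull on the triple bond. It argued that a stronger pull would lower the empty orbital of the alkyne, and that the barrier should then come down. The forecaster mistakenly judged the trifluoromethyl group to pull hardest, with the difluoromethyl and fluoro groups weaker in turn, though a fluorine directly on the methylene in fact has the strongest inductive pull of the three. The oxazol-2-yl group was thought to pull weakest of all. On the forecaster's ranking, the barriers should therefore climb in that same sequence.

The setting, unless another is named: electronic energy, ωB97M-V/def2-TZVP//B3LYP-D3(BJ)/def2-SVP, the gas phase, with a barrier measured from the separated molecules. The blind forecast that the barriers would rise in the order the trifluoromethyl member, the difluoromethyl member, the fluoro member and the oxazol-2-yl member does not hold: in rising order of the barrier in electronic energy above the separated molecules at ωB97M-V/def2-TZVP//B3LYP-D3(BJ)/def2-SVP in the gas phase: the fluoro member, 17.2 kcal/mol; the trifluoromethyl member, 18.4 kcal/mol, and the difluoromethyl member, 19.1 kcal/mol, and the oxazol-2-yl member, 19.1 kcal/mol, about the same. Those values leave a range of 1.9 kcal/mol between the lowest and the highest value of the barrier in electronic energy above the separated molecules at ωB97M-V/def2-TZVP//B3LYP-D3(BJ)/def2-SVP in the gas phase in the series.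

Does the reaction energy go along with the barrier here? In rising order of the reaction energy in electronic energy between the separate, relaxed molecules of the two sides at ωB97M-V/def2-TZVP//B3LYP-D3(BJ)/def2-SVP in the gas phase: the oxazol-2-yl member, -76.8 kcal/mol, and the trifluoromethyl member, -76.8 kcal/mol, and the fluoro member, -76.4 kcal/mol, and the difluoromethyl member, -76.3 kcal/mol, about the same.

The next place to look is the transition states themselves. The bond orders are of Wiberg's kind, in the IAO basis, at B3LYP-D3(BJ)/def2-SVP. The transition state is early in all four members. How evenly do the two new bonds develop in each member? Start with the fluoro member. N8-C5 at the transition state of the fluoro member, 2.15 Å, is shorter than N7-C2, 2.23 Å, and the calculation assigns this structure a synchronicity of 0.94 at the transition state of the fluoro member. At the same saddle point, N8-C5 and N7-C2 are about equally far along at the transition state of the fluoro member, and the two forming bonds have made 22% of their change in bond order on average at the transition state of the fluoro member.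

Turning to the trifluoromethyl member, the optimised structure has 2.17 Å for N8-C5 and 2.20 Å for N7-C2 at the transition state of the trifluoromethyl member, and it carries a synchronicity of 0.97 at the transition state of the trifluoromethyl member. In the difluoromethyl member, N7-C2 at the transition state of the difluoromethyl member, 2.21 Å, is longer than N8-C5, 2.17 Å, and the structure carries a synchronicity of 0.97 at the transition state of the difluoromethyl member.

The ring-bearing member remains. N8-C5 at the transition state of the oxazol-2-yl member, 2.19 Å, and N7-C2, 2.19 Å, are about the same, and its saddle point has a synchronicity of 0.98 at the transition state of the oxazol-2-yl member. At the transition state of the oxazol-2-yl member, N8-C5 and N7-C2 are about equally far along, and the two forming bonds have made 22% of their change in bond order on average at the transition state of the oxazol-2-yl member.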